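The case under discussion is drawn as `c1cc(CCCOC(/[CH:6]=[CH:3]/c2cc(c(c(c2)OC)O)OC)=O)ccc1.[cH:4]1[cH:5][cH:8][cH:1]o1>>c1(OC)cc(cc(OC)c1O)[C@H:3]1[C@H:6](C(OCCCc2ccccc2)=O)[C@H:1]2O[C@@H:4]1[CH:5]=[CH:8]2`. In the substrate, C3 and C6 are the two carbons of a trans alkene. C3 carries the ring bearing two methoxy groups and a hydroxyl group, and C6 carries the ester group. In the furan, C4 and C1 are the two carbons joined to the ring oxygen, with C5 and C8 between them. In the product, C3-C4 and C6-C1 are new single bonds, the oxygen bridges C4 and C1, and C5-C8 is drawn as a double bond, while C3-C6, C4-C5 and C8-C1 have dropped to single bonds. The drawing shows a Diels-Alder reaction.

The forecaster was shown the drawings, the bonds that change, the method and what was asked, and no number. The forecaster reasoned that the furan should be a poor diene, since reaction would sacrifice the stabilization of its ring. It reasoned that the alkene should be a reluctant partner too, since the donating ring at C3 would work against the ester group. It expected part of the conjugation across ring, alkene and ester to be lost at the transition state. The forecaster expected each of these costs to add to the barrier. The forecaster reasoned that the ester group should polarize the alkene and make C3 its electrophilic end. That would favour C3-C4 over C6-C1 among the two new bonds. It expected the aryl group to offset this through its donation. The forecaster judged that both bonds should be close in length at the saddle point, with C6-C1 slightly longer than C3-C4.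

A neural network potential named OrbMol v2 gave both geometries and energies. The potential imitates ωB97M-V/def2-TZVPD. A small network trained on like steps at the potential's target DFT level corrected geometries and energies alike. Gas-phase electronic energy is meant, counted from the complex of the two partners. How high is the climb to the transition state? The calculation shows a barrier that comes to 25.3 kcal/mol. The blind forecast of 29.5 kcal/mol for the barrier was 4.2 kcal/mol too high. The step as drawn carries an energy of reaction of -7.8 kcal/mol from the first minimum to the last. A single arrangement and conformer of the partners was followed, and a lower one may exist.

What does the saddle point look like? The charges and the Wiberg bond orders were taken from GFN2-xTB. The two new bonds stand at a C3-C4 bond order of 0.39 in the transition state and a C6-C1 bond order of 0.35. Next comes a C3-C6 bond order of 1.38. The furan ring contributes a C4-C5 bond order of 1.30, a C5-C8 bond order of 1.56 and a C8-C1 bond order of 1.30. Between the partners, the substrate has taken up electron density at the saddle point, and the furan has given up electron density at the saddle point.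

Now the distances of the two new bonds. For reference, the calculation places a C3-C4 distance of 1.56 Å at the path's product end and a C6-C1 distance of 1.55 Å at the end of the path. The optimised saddle point has a C3-C4 length of 2.07 Å. The guess of 2.12 Å for C3-C4 turned out 0.05 Å too long. The other new bond shows a C6-C1 length of 2.13 Å in the transition structure. The guess of 2.25 Å for C6-C1 proved 0.12 Å too long. The carbonyl group on the alkene lies under the diene (endo), and the other approach is not told here.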